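`C/[N:5]=[N+:1](\C)[N-:6]C1CC1.[CH:2]#[CH:7]>>C[N:5]1[N:1](C)[N:6](C2CC2)[CH:7]=[CH:2]1`

`C/[N:5]=[N+:1](\C)[N-:6]C(=O)C(F)(F)F.[CH:2]#[CH:7]>>C[N:5]1[N:1](C)[N:6](C(=O)C(F)(F)F)[CH:7]=[CH:2]1`

The two reactions drawn here belong to one class: read from left to right, each is a 1,3-dipolar cycloaddition of an azimine to an alkyne.

The single change between the two structures is the group on N6: the cyclopropyl member carries a three-membered carbon ring there, bound through one of its ring carbons, and the trifluoroacetyl member carries a carbonyl group, bound through its carbon, whose other substituent is a trifluoromethyl group. Each azimine is an open chain of three nitrogens, N5, N1 and N6. N5 and N1 are joined by a double bond, and each bears a methyl group; N1 has a formal positive charge and N6 a formal negative charge. The partner in both members is acetylene, with C2 and C7 as its two carbons, each bearing one hydrogen. Two new bonds form, N5-C2 and N6-C7, and these join the ends of the nitrogen chain to the ends of the alkyne. N5-N1 drops to a single bond, C2-C7 drops to a double bond, and no bond breaks as drawn. The varied group stands directly on a reacting atom, N6, which receives one of the new bonds. Each product is an uncharged five-membered ring of N5, N1, N6, C7 and C2.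

One set of geometries, from B3LYP-D3(BJ)/def2-SVP, serves both kinds of energy, and the harmonic frequencies come from there too; no lower barrier is named where the two lie within 1.0 kcal/mol; all barriers here come from one level, B3LYP-D3(BJ)/def2-SVP, in the gas phase; the zero of both barriers is the separated molecules; 298.15 K and 1 atm, ideal gas, are the conditions of the free energies; two freely moving molecules have become one body at the saddle point, which trades translation and rotation for vibration, and the free energy counts this trade where the electronic energy does not.

The cyclopropyl member's barrier stands at 11.8 kcal/mol and the trifluoroacetyl member's at 6.5 kcal/mol in electronic energy: the trifluoroacetyl member has the lower one, by 5.3 kcal/mol.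

In free energy the calculation gives 23.7 kcal/mol for the cyclopropyl member and 18.8 kcal/mol for the trifluoroacetyl member; between the two lies a gap of 4.9 kcal/mol, the trifluoroacetyl member being the lower.

The cyclopropyl member's barrier moves by +11.9 kcal/mol from electronic energy to free energy, the trifluoroacetyl member's by +12.3 kcal/mol; the trifluoroacetyl member's barrier less the cyclopropyl member's makes a gap of -5.3 kcal/mol before the change and of -4.9 kcal/mol after, a move of 0.4 kcal/mol.

For the 532 pairs counted in this class, which 359 reactions make up, barriers move by 13.1 kcal/mol in the median, gaps by 0.5 kcal/mol, each taken without its sign; in eight of ten pairs the gap moves by 1.0 kcal/mol at most; where the gap is called in electronic energy, in 355 pairs, the order holds in free energy in 315, turns in 1 and is too close to call in 39; this pair is one of those counted.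

If a further pair of this class is in question, the gap in free energy is estimated as the gap in electronic energy, plus or minus 1.0 kcal/mol in eight cases of ten; a single barrier is another matter: its median move, 13.1 kcal/mol, is at least twice the gap's, 0.5 kcal/mol; these numbers are on the change of the kind of energy alone, not on how true the harmonic treatment is.

Here the gap moves by 0.4 kcal/mol and so lies within the 1.0 kcal/mol that eight of ten keep; the trifluoroacetyl member has the lower barrier in electronic energy and in free energy alike: the order holds.

How often such an estimate holds was counted on some computed cases of the class; for further cases it may hold less often.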